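`C[Si](C)(C)[N:9]=[N+:4]=[N-:2].C/[CH:5]=[CH:6]/[N+](=O)[O-]>>C[Si](C)(C)[N:9]1[N:4]=[N:2][C@@H:6]([N+](=O)[O-])[C@@H:5]1C`

`C[Si](C)(C)[N:9]=[N+:4]=[N-:2].C/[CH:5]=[CH:6]/C>>C[Si](C)(C)[N:9]1[N:4]=[N:2][C@H:6](C)[C@H:5]1C`

Taken from left to right as drawn, each of the two reactions is a 1,3-dipolar cycloaddition of an azide to an alkene.

The nitro member and the methyl member start from one azide: a chain of three nitrogens, N9, N4 and N2, with a trimethylsilyl group on N9. Each alkene also has a methyl group on C5. On the left-hand side of each reaction stand two separate molecules, the azide and an alkene with its double bond between C5 and C6. On the right-hand side stands one molecule with a five-membered ring made of N9, N4, N2, C6 and C5. Two new bonds close that ring: N9-C5 forms, and N2-C6 forms. C5-C6 drops to a single bond, and so does N9-N4. The plus charge on N4 and the minus charge on N2 are gone on the right-hand side. The one group that is changed stands on C6: a nitro group, joined through its nitrogen, in the nitro member, and a methyl group in the methyl member. On the left-hand side that group sits on an alkene carbon. On the right-hand side it sits on the same atom, now a ring carbon bonded to N2. On both sides, then, it stands directly on an atom whose bonds change.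

The structures of reactants and products were optimised once, in the gas phase, and both media use them; neither the kind of energy nor the level changes: each number is an electronic reaction energy at B3LYP-D3(BJ)/def2-SVP; right-hand side less left-hand side, taken between the separate, relaxed molecules of the two sides: that is either member's reaction energy; reaction energies are ranked with their signs, the more negative being the lower, and not ranked at 1.0 kcal/mol or less apart.

Taken in the gas phase, the reaction energy is -19.9 kcal/mol in the nitro member's case and -22.1 kcal/mol in the methyl member's; the methyl member's reaction energy is the lower of the two, by 2.2 kcal/mol.

In a conductor-like polarizable continuum model of toluene the nitro member shows a reaction energy of -20.0 kcal/mol, the methyl member one of -22.9 kcal/mol: the methyl member is lower in reaction energy by 2.9 kcal/mol.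

On paper, the methyl member's reaction forwards and the nitro member's backwards add up to an exchange, whose energy is the methyl member's reaction energy less the nitro member's.

Putting the conductor-like model of toluene in place of the gas phase shifts the nitro member's reaction energy by -0.1 kcal/mol and the methyl member's by -0.8 kcal/mol; with its sign, the difference is -2.2 kcal/mol before and -2.9 kcal/mol after the change, 0.7 kcal/mol apart.

The count for this class covers 837 pairs built from 758 reactions: a pair's difference changes by a median of 0.3 kcal/mol, against 0.5 kcal/mol for a reaction energy alone, both as sizes; in eight pairs out of ten the change is 0.7 kcal/mol or less; a lower member is named in the gas phase in 574 pairs; in the conductor-like model of toluene that member stays lower in 541, gives way in none, and the call is too close in 33; this pair is one of the pairs counted for the class.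

If a further pair from the class is to be judged, the difference in the gas phase serves as the estimate in the conductor-like model of toluene, to within 0.7 kcal/mol eight times out of ten; in 541 of the 574 ranked pairs the lower member stays the same; single reaction energies are shifted more, but less than twice as much: 0.5 kcal/mol against 0.3 kcal/mol in the median; the accuracy of the continuum model is not what these counts test.

This pair's own difference changes by 0.7 kcal/mol between the two settings, within the rule's 0.7 kcal/mol; the methyl member stays the lower member, in the gas phase and in the conductor-like model of toluene.

How often such an estimate holds was counted on some computed cases of the class; for further cases it may hold less often.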